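Which bonds change, and between which labelled atoms, in the step `Clc1ccccc1[C@H:7]([CH:3]=[CH2:9])[O:6][C:5](C(Cl)(Cl)Cl)=[NH:2]>>Clc1ccccc1/[CH:7]=[CH:3]/[CH2:9][NH:2][C:5](C(Cl)(Cl)Cl)=[O:6]`?

The ring of the reacting atoms at the saddle point has six members, in the order N2, C5, O6, C7, C3 and C9, with N2 and C9 as the two ends that join, and its shape is a chair. As drawn, from left to right, this step is a [3,3]-sigmatropic rearrangement of an allylic imidate to an amide (the Overman type).

In the reactant these six atoms are linked as an open chain. N2 carries one hydrogen and is double-bonded to C5. C5 bears a trichloromethyl group and is singly bonded to O6, and O6 is joined to C7. C7 is a stereocentre: it carries one hydrogen and an ortho-chlorophenyl group, and it is joined to C3. C3 carries one hydrogen and is double-bonded to C9, a terminal methylene carbon.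

N2-C9 forms, joining the imidate nitrogen to the methylene end. O6-C7 breaks, parting the oxygen from the benzylic carbon. In the same step C5-O6 rises to a double bond and N2-C5 drops to a single bond, while C7-C3 rises to a double bond and C3-C9 drops to a single bond.

New in the product are the amide at C5, whose nitrogen N2 now bears C9, and the trans alkene C7-C3, in which C7 bears the aryl group and is no longer a stereocentre.

In this class one molecule passes through the saddle point; level, geometries and harmonic frequencies: B3LYP-D3(BJ)/def2-SVP, gas phase; both barriers count from the reactant at its lowest located minimum. No vibration is ever at rest; what all of them keep at absolute zero is the zero-point energy, and its change enters the barrier. This step's barrier: 27.4 kcal/mol in electronic energy, 26.2 kcal/mol with zero-point energy; the correction is -1.2 kcal/mol. -1.2 kcal/mol is the median correction over 226 of the class's steps, and -1.7 kcal/mol to -0.9 kcal/mol holds four in five of them; the step told here lies inside that range. With only the electronic barrier of a further step in hand: take off 1.2 kcal/mol, keep 0.5 kcal/mol as margin; at least four of five counted steps lay inside. Here: 27.4 kcal/mol less 1.2 kcal/mol leaves 26.2 kcal/mol, against 26.2 kcal/mol computed: 0.0 kcal/mol apart, inside the margin.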